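Here is your step, and I want you to start with the groups on its two end carbons: `CC(C)(C)[C:7](=[O:4])[N-:6][N+:9]#[C:3]c1cccc(C#N)c1>>CC(C)(C)[c:7]1[o:4][c:3](-c2cccc(C#N)c2)[n:9][n:6]1`. As drawn, from left to right, this step is a ring closure of an N-acyl nitrile imine to a 1,3,4-oxadiazole. What sits on C7? You find a tert-butyl group, with O4 joined by a double bond and N6 joined by a single bond. And on C3? You find a phenyl ring with a cyano group in the meta position, and N9 joined by a triple bond. On the left, N6 carries a formal negative charge and N9 a formal positive charge; these two nitrogens are bonded to each other, and the two charges cancel, so the molecule is neutral overall. You can read this reactant as an open chain of five atoms, O4, C7, N6, N9 and C3, with O4 and C3 at its ends. Now the right-hand side: a five-membered ring of two carbons, two nitrogens and one oxygen, with no formal charges, and with the tert-butyl group and the cyanophenyl group as its two substituents. Which bond is new on the product side? It is C3-O4, the one bond that forms, and O4 now stands between C7 and C3. Which bonds are gone? None is gone outright, as drawn; what you see is a change of bond type. C7-O4 drops to a single bond. N6-C7 rises to a double bond. C3-N9 is a triple bond on the left and a double bond on the right.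

Reaction energies are differences between the reactant and the product, each at its lowest located minimum; the energies are electronic, in the gas phase; one set of geometries, optimised at B3LYP-D3(BJ)/def2-SVP, serves both levels. The reaction energy of this step is -33.2 kcal/mol at B3LYP/def2-SVP, -34.0 kcal/mol at B3LYP-D3(BJ)/def2-SVP: the reaction energy shifts by -0.8 kcal/mol. In this class, with 134 steps counted, the shift has its median at -0.9 kcal/mol; -1.0 kcal/mol to -0.5 kcal/mol holds eight of ten; this step, not one of those counted, lies inside that span. With a further step of this class in hand, the estimate of the reaction energy at B3LYP-D3(BJ)/def2-SVP is the value at B3LYP/def2-SVP less 0.9 kcal/mol; 0.4 kcal/mol is the margin, that span's farthest reach from its median; such a margin covers the move from one level to the other and says nothing of the error left at the second. For this step the rule yields -33.2 kcal/mol less 0.9 kcal/mol, that is -34.1 kcal/mol; the value computed at B3LYP-D3(BJ)/def2-SVP is -34.0 kcal/mol; the two values lie 0.1 kcal/mol apart, inside the margin; taken over unchanged, the value at B3LYP/def2-SVP would lie 0.8 kcal/mol from the one at B3LYP-D3(BJ)/def2-SVP. On the same geometries the more reliable ωB97M-V/def2-TZVP gives this step a reaction energy of -44.1 kcal/mol.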